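Two groups frame this case, and both sit directly on reacting atoms. In `CC(C)[C:9]#[N+:3][O-:7]` an isopropyl group is attached to C9, the carbon of the triple bond to N3; N3 carries the formal positive charge and O7, at the far end, the negative one. In `[CH:6]#[C:4]OCC` an ethoxy group is attached through its oxygen to C4, and the other end of the triple bond, C6, bears one hydrogen. The step as drawn is `CC(C)[C:9]#[N+:3][O-:7].CCO[C:4]#[CH:6]>>CCO[c:4]1[c:9](C(C)C)[n:3][o:7][cH:6]1`. As drawn, from left to right, this step is a 1,3-dipolar cycloaddition of a nitrile oxide to an alkyne. Two bonds form, C9-C4 and O7-C6, and the reacting atoms make up a ring of five atoms at the transition state. The product carries the ethoxy group on C4 and the isopropyl group on C9, two adjacent ring atoms, and C6 keeps its hydrogen.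

The forecaster reasoned that the ethoxy group should donate into the triple bond and lower the barrier relative to a plain terminal alkyne. It expected the isopropyl group near the forming carbon-carbon bond to offset part of that acceleration. The forecaster reasoned that the reaction energy should be governed by trading the triple bond and the formal charges of the dipole for a ring with two new bonds, and that the ethoxy group should stabilise the product slightly further.

A number for the climb needs a convention, and here unless something else is named, barriers are counted from the separated molecules and given in electronic energy, in the gas phase, at ωB97M-V/def2-TZVP//B3LYP-D3(BJ)/def2-SVP. The calculation gives a 14.8 kcal/mol barrier at ωB97M-V/def2-TZVP//B3LYP-D3(BJ)/def2-SVP in the gas phase, in electronic energy, above the separated molecules for this saddle point. The blind forecast of 11.0 kcal/mol for the barrier in electronic energy above the separated molecules at ωB97M-V/def2-TZVP//B3LYP-D3(BJ)/def2-SVP in the gas phase came out 3.8 kcal/mol too low.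

That zero is one of two on offer. The two partners also form a complex at the reactant end of the path, which provides a second starting point. Counted that way, the saddle point stands at a 19.1 kcal/mol barrier at ωB97M-V/def2-TZVP//B3LYP-D3(BJ)/def2-SVP in the gas phase, in electronic energy, above the complex of the two partners.

The level of theory is the other thing that moves the number. The geometries stay as they are, and only the energies are taken again. The level used for the geometries themselves yields a 10.0 kcal/mol barrier at B3LYP-D3(BJ)/def2-SVP in the gas phase, in electronic energy, above the separated molecules. Next, with B3LYP-D3(BJ)/def2-SVP as the reference, M06-2X/6-311+G(d,p)//B3LYP-D3(BJ)/def2-SVP gives a barrier, counted from the separated molecules, that is 6.0 kcal/mol higher, in electronic energy in the gas phase. A further comparison runs the same way: with B3LYP-D3(BJ)/def2-SVP as the reference, ωB97X-D/def2-TZVP//B3LYP-D3(BJ)/def2-SVP gives a barrier, counted from the separated molecules, that is 7.3 kcal/mol higher, in electronic energy in the gas phase.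

Where the step leads is the last question. The step ends at a -87.3 kcal/mol reaction energy at ωB97M-V/def2-TZVP//B3LYP-D3(BJ)/def2-SVP in the gas phase, in electronic energy, between the separate, relaxed molecules of the two sides. The blind forecast of -68.0 kcal/mol for the reaction energy in electronic energy between the separate, relaxed molecules of the two sides at ωB97M-V/def2-TZVP//B3LYP-D3(BJ)/def2-SVP in the gas phase came out 19.3 kcal/mol too high. The path has a -81.6 kcal/mol reaction energy at ωB97M-V/def2-TZVP//B3LYP-D3(BJ)/def2-SVP in the gas phase, in electronic energy, between the minima at the two ends of the path. The geometries' own level returns a -78.4 kcal/mol reaction energy at B3LYP-D3(BJ)/def2-SVP in the gas phase, in electronic energy, between the minima at the two ends of the path.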